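What does the step `[CH2:7]=[CH:1]COc1c(ccc([c:8]1)N(Cc1ccccc1)Cc1c(OC)cc(C(O)=O)cc1)C(=O)C>>c1(c2OC[C@H:1]([c:8]2c(cc1)N(Cc1c(cc(C(=O)O)cc1)OC)Cc1ccccc1)[CH2:7])C(C)=O` look like at its transition state, and how high is its barrier?

C8 is a ring carbon with an open valence. It stands between the ring carbon bearing the ether oxygen and the ring carbon bearing the tertiary amine nitrogen. The acetyl group sits on the ring carbon next to the one bearing that oxygen. C1 is the internal alkene carbon, bound to a methylene group on the ether oxygen, and C7 is the terminal alkene carbon. C1-C8 forms, and C7-C1 becomes a single bond. The product carries the open valence on C7.

The reaction is a five-membered ring closure by an aryl radical on an allyl group.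

The forecaster reasoned that an aryl radical would be very reactive, with its odd electron localized in an in-plane orbital. Trading an alkene pi bond for a strong carbon-carbon sigma bond should release much energy, so the transition state should come early with the new bond long. The forecaster judged that the short tether would make the approach awkward, and it argued that this should supply the main part of the barrier.

The alkene in the reactant shows C7-C1 measuring 1.32 Å at the reactant end. The transition state has a C1-C8 length of 2.31 Å at the saddle and C7-C1 at 1.35 Å in the transition state. The guess of 2.30 Å for C1-C8 was 0.01 Å too short. The product has a C1-C8 length of 1.52 Å in the path's last minimum and C7-C1 at 1.49 Å at the product end.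

The energies and structures stem from a neural network potential named OrbMol v2. For the energies, the zero is the starting minimum, in gas-phase electronic energy. The step has a 4.3 kcal/mol barrier. The blind guess of 5.5 kcal/mol for the barrier was 1.2 kcal/mol too high. For the balance of the whole step, the computation finds a reaction energy that comes to -31.2 kcal/mol between the path's two minima. One initial conformer stands behind the barrier. The potential approximates ωB97M-V/def2-TZVPD.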